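`C[C@@H]1[C@@H](C)[C@H:5]2[CH:6]=[CH:2][C@@H:1]1[C:4](=O)[O:8]2>>O=[C:4]=[O:8].C[C@@H]1[C@@H](C)[CH:5]=[CH:6][CH:2]=[CH:1]1`

`COB(OC)[C@@H]1[C@@H](C)[C@H:1]2[C:4](=O)[O:8][C@@H:5]1[CH:6]=[CH:2]2>>O=[C:4]=[O:8].COB(OC)[C@@H]1[C@@H](C)[CH:1]=[CH:2][CH:6]=[CH:5]1`

Read from left to right, both reactions drawn here are of one class: each is a retro-Diels-Alder loss of carbon dioxide from the bicyclic adduct of a 2-pyrone and an alkene.

Same in both, the methyl member and the dimethoxyboryl member: the skeleton, a bicycle with bridgeheads C1 and C5. Three bridges join those two atoms. One is C2 and C6, drawn with a double bond between them. One is the lactone bridge, C4 and O8, with C4 as the carbonyl carbon. The third is a pair of saturated carbons, and these carry the substituents. Leave out the lactone bridge and a carbon ring of six atoms remains.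

The bonds, for both members: C1-C4 breaks and C5-O8 breaks in the same step. C2-C6 drops to a single bond. C1-C2 rises to a double bond. C6-C5 rises to a double bond. O8-C4 rises to a double bond.

Now the substituents. The saturated carbon bonded to C1 bears a methyl group in both members. The saturated carbon bonded to C5 is the one site of change: it bears a methyl group in the methyl member and a dimethoxyboryl group in the dimethoxyboryl member, with boron bonded directly to the ring carbon and two methoxy groups on boron. The changed group therefore stands next to a reacting atom, C5, on a carbon that keeps all its bonds as drawn.

Products: carbon dioxide from each member, plus a cyclohexadiene. The methyl member gives a dimethylcyclohexadiene; the dimethoxyboryl member gives a cyclohexadiene with a methyl and a dimethoxyboryl group on neighbouring ring carbons.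

At 1.0 kcal/mol or less a gap counts as too close to call; both members' barriers are counted from the reactant at its lowest located minimum; electronic energy and the gas phase apply to every barrier here; both levels use one set of geometries, optimised at B3LYP-D3(BJ)/def2-SVP.

At B3LYP-D3(BJ)/def2-SVP one finds a barrier of 31.8 kcal/mol for the methyl member and of 30.1 kcal/mol for the dimethoxyboryl member: the dimethoxyboryl member has the lower barrier, by 1.7 kcal/mol.

The barriers at ωB97M-V/def2-TZVP are 38.5 kcal/mol for the methyl member and 37.4 kcal/mol for the dimethoxyboryl member; between the two lies a gap of 1.1 kcal/mol, the dimethoxyboryl member being the lower.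

The change from B3LYP-D3(BJ)/def2-SVP to ωB97M-V/def2-TZVP moves the methyl member's barrier by +6.7 kcal/mol and the dimethoxyboryl member's by +7.3 kcal/mol; the gap, the dimethoxyboryl member's barrier less the methyl member's, goes from -1.7 kcal/mol to -1.1 kcal/mol: a move of 0.6 kcal/mol.

Across 115 counted pairs of 117 reactions in this class, a single barrier moves by a median of 7.0 kcal/mol, the gap of a pair by a median of 0.2 kcal/mol, signs left aside; eight of ten gaps stay within 0.4 kcal/mol; 26 of the pairs have a gap that is called at B3LYP-D3(BJ)/def2-SVP: at ωB97M-V/def2-TZVP the order is kept in 19 of these, turned round in none and too close to call in 7; the class's count takes in this pair too.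

Should a further pair of this class come up, take the gap at B3LYP-D3(BJ)/def2-SVP as the estimate of the gap at ωB97M-V/def2-TZVP, usually to within 0.4 kcal/mol; a barrier by itself moves by 7.0 kcal/mol in the median, at least twice as far as a gap (0.2 kcal/mol); what is counted is what the change of level does to a pair's gap, not the error of either level.

Here the gap moves by 0.6 kcal/mol, which is beyond the allowance of 0.4 kcal/mol; the dimethoxyboryl member has the lower barrier at B3LYP-D3(BJ)/def2-SVP and at ωB97M-V/def2-TZVP alike: the order holds.

How often such an estimate holds was counted on some computed cases of the class; for further cases it may hold less often.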